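The case is this amide: `Oc1c(Sc2ncn[nH:7]2)[cH:6][c:5]([NH:1][C:3](=[O:2])/[CH:4]=C/c2ccc(Cl)cc2)c2ccccc12`. Energies and coordinates come from OrbMol v2, which is a neural network potential. The walk begins at the triazole ring, where H7 sits on a ring nitrogen beside the carbon that carries the sulfur. That sulfur leads to the naphthalene, onto the ring that also bears the hydroxyl group. From the sulfur-bearing carbon the path passes through C6 to C5, and C5 holds N1. N1 carries H1 and the carbonyl carbon C3; C3 carries O2 and C4, and from C4 an alkene runs out to the chlorophenyl ring. The step is a turn around the carbon-nitrogen bond of an N-aryl amide. On one end of C3-N1 stand O2 and C4, on the other C5 and H1.

The drawing fixes the bonds and leaves four matters open. Which neighbour of N1 lies on the side of O2 at each end of the turn? Does H7 stay within reach of O2? Does N1 keep its shape on the way? Does the naphthalene stay put on N1-C5?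

The side of O2 is held by C5 in the form it leaves and by H1 in the form it reaches. At the saddle point C5 and H1 straddle the carbonyl plane and lean toward O2. Two torsions trace this exchange. The dihedral angle O2-C3-N1-H1 reads 66° in the transition structure, against about 175° in the form it leaves and about 0° in the form it reaches. The torsion angle O2-C3-N1-C5 runs from about 5° through -59° in the transition state to about 170°. The moving bond comes next. C3-N1 stands at 1.45 Å in the transition state, against 1.37 Å in the form it leaves and 1.37 Å in the form it reaches. Attention then passes to the nitrogen. At the saddle point the angle sum at N1 comes to about 335°; it is 360° in the form it leaves and 359° in the form it reaches. Out at the far end of the molecule, the triazole takes part through its hydrogen. At the saddle point the contact H7···O2 is 3.1 Å; it is 2.1 Å in the form it leaves and 6.8 Å in the form it reaches. N1-C5 turns as well on the way. In the form it leaves the twist about N1-C5 (zero when flat) is about 50°, at the saddle point about 30°, in the form it reaches about 70°. Only one of the two paths over the top was followed. The energies below belong to the path just walked.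

Gas-phase electronic energy is meant, measured from the starting form, save where noted. The turn costs a barrier of 17.4 kcal/mol in electronic energy. The path started from one initial conformer. The same saddle point stands at 14.5 kcal/mol in electronic energy for the reverse step. The second minimum sits 2.9 kcal/mol above the first in electronic energy. OrbMol v2 aims to copy ωB97M-V with def2-TZVPD. Thermal corrections on these geometries give 16.6 kcal/mol as the free energy of activation at 298 K and one atmosphere (low modes treated after Grimme). In free energy at 298 K the end lies at 2.1 kcal/mol against the start.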